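In `C[C@@H:4]1[O:6][CH2:1]1>>C[CH2:4][O+:6]=[CH-:1]`, which bonds change, and what margin do I keep when I estimate the barrier of a further step like this one?

C4-H1 has to be made, C1-H1 and C4-C1 have to be broken, and C1-O6 rises to a double bond. In this step a carbon-hydrogen bond forms, a carbon-carbon bond breaks, a carbon-hydrogen bond breaks and a carbon-oxygen single bond becomes a double bond; the steps of its class, steps that start from one molecule, taken from two public data sets and computed anew, all share this pattern of bonds between the same elements. Membership goes by the changing bonds and by which of them share an atom, not by what else the molecule bears; the largest member has 10 non-hydrogen atoms.

The reactant is methyloxirane, `C[C@H:4]1[CH2:1][O:6]1`, a three-membered ring of C4, O6 and C1. C4 bears the methyl group and one hydrogen, and it is the stereocentre of the molecule. C1 is the methylene end of the ring and bears two hydrogens, H1 and one other. O6 bears no hydrogen and no formal charge. The product, `[CH-:1]=[O+:6][CH2:4]C`, is an open chain with no ring. C4 now bears the methyl group and two hydrogens, the former H1 among them, and this ethyl group stands on O6. O6 carries a formal positive charge. C1, doubly bonded to O6, carries a formal negative charge and a single hydrogen. With two hydrogens on it, C4 is no longer a stereocentre.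

The two barriers are taken from the minimum at the reactant end of the path; one level serves throughout, B3LYP-D3(BJ)/def2-SVP in the gas phase, for geometries and harmonic frequencies too; in this class one molecule passes through the saddle point. The energy that vibrations keep at absolute zero, the zero-point energy, differs between starting point and saddle point: that difference is added to the electronic barrier. This step has an electronic barrier of 80.3 kcal/mol; with zero-point energy it stands at 76.9 kcal/mol: a correction of -3.4 kcal/mol. -4.3 kcal/mol is the median correction over 199 of the class's steps, and -5.3 kcal/mol to -3.2 kcal/mol holds four in five of them; the step told here lies inside that range. Taking 4.3 kcal/mol off the electronic barrier of each of these steps gave the one with zero-point energy to within 1.1 kcal/mol in at least four cases in five: the margin to keep. The rule's answer for this step is 76.0 kcal/mol, the calculated barrier 76.9 kcal/mol; they part by 0.9 kcal/mol: inside the margin.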